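Two substituents stand at the reacting atoms as drawn: in `FC(F)[C:3]#[N+:8][S-:1]` a difluoromethyl group sits on C3, and in `[CH2:5]=[N:4]CC#N` a cyanomethyl group sits on N4, next to C5, a bare methylene end. The step as drawn is `FC(F)[C:3]#[N+:8][S-:1].N#CC[N:4]=[CH2:5]>>N#CC[N:4]1[S:1][N:8]=[C:3](C(F)F)[CH2:5]1`. As drawn, from left to right, this step is a 1,3-dipolar cycloaddition of a nitrile sulfide to an imine. This way round is one of two ways in which these two partners could add; calculation alone does not settle which way such partners take in an experiment. In the left-hand molecule, C3 and N8 share a triple bond, and the terminal sulfur S1 bears a formal negative charge beside the formal positive charge on N8. The second molecule is an imine whose C5-N4 double bond is the other reacting unit. On the product side stands one molecule, `N#CC[N:4]1[CH2:5][C:3](C(F)F)=[N:8][S:1]1`, a five-membered ring holding one sulfur and two nitrogen atoms. Two bonds are new there. C3-C5 forms between the carbon that bears the difluoromethyl group and the methylene end, and S1-N4 forms between the sulfur and the nitrogen that bears the cyanomethyl group. C5-N4 drops to a single bond. C3-N8, a triple bond on the left, is drawn as a double bond in the ring. The formal charges on N8 and S1 have no counterpart on the product side. In this class two molecules become one; everything here is at B3LYP-D3(BJ)/def2-SVP in the gas phase, the geometries and harmonic frequencies too; each reaction energy is the difference between the separate, relaxed molecules of the two sides: what the product side has, less what the reactant side has. This step's reaction energy is -37.9 kcal/mol in electronic energy and -34.3 kcal/mol with zero-point energy: a correction of +3.6 kcal/mol. The correction is a change in zero-point energy, the energy that every vibration keeps even at absolute zero: two molecules end as one, so free motion has turned into further vibrations, and the product side holds more zero-point energy. Over 22,029 computed steps of every class in which two molecules become one (up to 28 non-hydrogen atoms), the median of the corrections is +4.5 kcal/mol and four in five fall between +3.4 kcal/mol and +5.6 kcal/mol; for a similar step of a class not counted here: add 4.5 kcal/mol to its electronic reaction energy; margin 1.1 kcal/mol. That count is mostly of cycloadditions, though, and a whole class of any kind can lie outside its margin. The 69 steps counted for this class have their median correction at +3.9 kcal/mol, and four in five of the corrections lie between +3.4 kcal/mol and +4.7 kcal/mol; this step's own correction lies inside that range. The class's rule gives a further step's reaction energy with zero-point energy as its electronic reaction energy plus 3.9 kcal/mol, give or take 0.8 kcal/mol, as far as that range reaches from the median; the margins told here describe the correction's spread, not the reaction energy's accuracy. For this step the coarser estimate is -33.4 kcal/mol, the computed value -34.3 kcal/mol: 0.9 kcal/mol away, inside the coarser rule's margin of 1.1 kcal/mol. The class's rule on this step: -37.9 kcal/mol plus 3.9 kcal/mol gives -34.0 kcal/mol, 0.3 kcal/mol from the computed -34.3 kcal/mol, inside the class's margin of 0.8 kcal/mol; of the two the class's rule lands nearer. This step's electronic reaction energy is better taken from ωB97M-V/def2-TZVP, which on the same geometries gives -47.0 kcal/mol.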